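Question: how high is the barrier of the step `COC(=O)C[C:4]#[N+:3][S-:6].CCN(C)[C:9]#[N:2]>>CCN(C)[c:9]1[s:6][n:3][c:4](CC(=O)OC)[n:2]1`, and how far does that number differ from one level of theory to another?

Two bonds have to be made, C4-N2 and S6-C9, and none is drawn as broken. C4-N3 and N2-C9 are drawn triple in the reactants and stand as ring bonds in the product. C4 carries the side chain with the ester group, and C9 carries the nitrogen with its ethyl and methyl groups. N3 and S6 are already joined, so the two new bonds close a five-membered ring of S6, N3, C4, N2 and C9. The reactant is drawn with a positive formal charge on N3 and a negative one on S6, and the product is drawn with neither. As drawn, from left to right, this step is a 1,3-dipolar cycloaddition of a nitrile sulfide to a cyano group.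

The saddle point and the minima on both sides were optimised at B3LYP-D3(BJ)/def2-SVP in gas phase, and every other level here is a single point on those geometries. How high does the saddle point stand above the separated molecules at the level of the geometry? How high does it stand above the complex of the two partners? What do the other levels give for this same saddle point, and what for the reaction energy?

Energies are given in electronic energy at B3LYP-D3(BJ)/def2-SVP in the gas phase and a barrier is counted from the separated molecules, unless something else is named. For this saddle point the calculation finds a barrier of 0.1 kcal/mol at B3LYP-D3(BJ)/def2-SVP in the gas phase, in electronic energy, above the separated molecules. The partners also form a complex, and from it the climb comes out as a barrier of 13.2 kcal/mol at B3LYP-D3(BJ)/def2-SVP in the gas phase, in electronic energy, above the complex of the two partners. Counted from the complex of the two partners the barrier in electronic energy at B3LYP-D3(BJ)/def2-SVP in the gas phase is 13.1 kcal/mol higher than counted from the separated molecules. The depth of the complex is no sharp number here: in a double-zeta basis close partners borrow each other's basis functions, and that lowers both the complex and the transition state by a few kcal/mol against the separated molecules.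

Now the single points on the same structures. The first of them gives a barrier of 5.1 kcal/mol at M06-2X/6-311+G(d,p)//B3LYP-D3(BJ)/def2-SVP in the gas phase, in electronic energy, above the separated molecules. The second brings a barrier of 7.1 kcal/mol at ωB97X-D/def2-TZVP//B3LYP-D3(BJ)/def2-SVP in the gas phase, in electronic energy, above the separated molecules.

What of the product side? The geometry's own level yields a reaction energy of -64.3 kcal/mol at B3LYP-D3(BJ)/def2-SVP in the gas phase, in electronic energy, between the separate, relaxed molecules of the two sides. The first single point comes to a reaction energy of -62.0 kcal/mol at M06-2X/6-311+G(d,p)//B3LYP-D3(BJ)/def2-SVP in the gas phase, in electronic energy, between the separate, relaxed molecules of the two sides. The second stands at a reaction energy of -66.2 kcal/mol at ωB97X-D/def2-TZVP//B3LYP-D3(BJ)/def2-SVP in the gas phase, in electronic energy, between the separate, relaxed molecules of the two sides.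

How far do the barriers of the single points stand from the barrier at the geometry's own level? Taking the first single point, in electronic energy in the gas phase, the change from B3LYP-D3(BJ)/def2-SVP to M06-2X/6-311+G(d,p)//B3LYP-D3(BJ)/def2-SVP raises the barrier, counted from the separated molecules, by 5.0 kcal/mol. Taking the second, in electronic energy in the gas phase, the change from B3LYP-D3(BJ)/def2-SVP to ωB97X-D/def2-TZVP//B3LYP-D3(BJ)/def2-SVP raises the barrier, counted from the separated molecules, by 7.0 kcal/mol.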